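In the azomethine ylide `C/[N+:7]([CH2-:1])=[CH:6]/[C:10](C)=[O:9]`, an acetyl group sits on the reacting carbon C6, which also carries one hydrogen, and the neighbouring N7, bonded to both C1 and C6, carries a methyl group. The other reacting carbon of this molecule, C1, is a methylene end. In the alkyne `CN(C)C(=O)[C:4]#[CH:2]`, a dimethylamide group sits on C4 through its carbonyl carbon, and C2 is the terminal carbon with one hydrogen. The product is `CN(C)C(=O)[C:4]1=[CH:2][C@@H:6]([C:10](C)=[O:9])[N:7](C)[CH2:1]1`. As drawn, from left to right, this step is a 1,3-dipolar cycloaddition of an azomethine ylide to an alkyne. The ylide carries a formal positive charge on N7 and a formal negative charge on C1; the product carries neither. Two bonds are new on the product side: C6-C2 joins the acetyl-bearing carbon to the terminal alkyne carbon, and C1-C4 joins the methylene end to the amide-bearing alkyne carbon. None of the drawn bonds breaks. The triple bond C2-C4 appears as a double bond in the product, and the double bond between nitrogen and the acetyl-bearing carbon appears as a single bond. The product holds a five-membered ring with one nitrogen atom and one carbon-carbon double bond. C6 is a stereocentre in the product, drawn with one configuration. A reaction energy is the difference between the separate, relaxed molecules of the two sides; all energies are electronic energies in the gas phase; the two levels differ in how the energy is computed, not in the structures: the geometries are those of B3LYP-D3(BJ)/def2-SVP. For this step the calculation gives a reaction energy of -68.2 kcal/mol at M06-2X/def2-TZVP and of -73.0 kcal/mol at ωB97M-V/def2-TZVP: the reaction energy shifts by -4.8 kcal/mol. Among the 482 steps counted for this class, the median shift is -5.5 kcal/mol and eight of ten fall between -6.7 kcal/mol and -4.3 kcal/mol; this step is among those counted and lies inside that span. For a further step in this class, take 5.5 kcal/mol off its reaction energy at M06-2X/def2-TZVP to estimate the one at ωB97M-V/def2-TZVP, with a margin of 1.2 kcal/mol, that span's farthest reach from its median; it is the shift's spread that the margin measures: how near either level comes to the true value is another matter. On this step: -68.2 kcal/mol less 5.5 kcal/mol gives -73.7 kcal/mol, where ωB97M-V/def2-TZVP gives -73.0 kcal/mol; the difference, 0.7 kcal/mol, is inside the margin.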